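A: Take this step: `Clc1cccc(-c2sc3ccccc3c2[CH:5]=[O:1])c1.[IrH+:4]<-1<-2<-3<-4<-5(<-[cH]6[cH]4[cH]1[cH]3[cH-]62)[N:3](CC[NH2:6]5)S(=O)(=O)c1ccc(C)cc1>>Clc1cccc(-c2sc3ccccc3c2[CH2:5][OH:1])c1.[Ir+:4]<-1<-2<-3<-45(<-[cH]6[cH]4[cH]1[cH]2[cH-]36)[NH:6]CC[N:3]5S(=O)(c1ccc(cc1)C)=O`. By the drawing, C5-H4 and O1-H6 form, and Ir4-H4 and N6-H6 break.

B: The origin of both energies and geometries is OrbMol v2, which is a neural network potential.

A: What kind of step is this, in a word or two?

B: The drawing shows a transfer of two hydrogens, one from iridium and one from nitrogen, to a carbonyl group.

A: How do I read the metal side of the drawing?

B: Arrows mark ligand atoms that lend electrons to the metal, and neighbouring carbons with arrows are held side-on as one unit. In the starting complex Ir4 holds cyclopentadienyl and a tosylated ethylenediamine. An ethylene bridge joins N3 to N6, N3 bears the tosyl group, N6 carries H6, and Ir4 carries H4 as its hydride.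

A: And the organic partner?

B: It is an aldehyde. C5 bears O1 and sits on the thiophene ring of a benzothiophene, and the adjacent ring carbon carries a chlorophenyl group. The product of the step is the matching primary alcohol, and the metal ends up as an amido complex.

A: Does the complex carry a net charge?

B: The charges drawn on the metal and on its ring cancel, and the complex is neutral.

A: Do the partners drift apart at either end?

B: The two molecules make up one complex at the start and at the end.

A: Which way round do they meet?

B: The aromatic ring on C5 faces the ring ligand of Ir4, and the opposite arrangement was not computed.

A: Then walk me along the path, hydride first. How far has H4 travelled at the top?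

B: At the outset Ir4-H4 is 1.59 Å, at the top 1.90 Å. C5-H4 passes from 1.23 Å at the top to 1.10 Å at the finish. At the transition state the hydride lies nearer to carbon than to the metal but still bridges both, and the proton is on the move. The angle Ir4-H4-C5 measures 141° at the top.

A: And what does H6 do on its way from nitrogen to oxygen?

B: N6-H6 is 1.02 Å at the outset and 1.21 Å at the top. The angle N6-H6-O1 measures 165° at the top. At the finish O1-H6 is 0.97 Å.

A: How long is O1-H6 at the top?

B: The saddle-point length of O1-H6 is left out, as the method fixes it less well.

A: What about the heavier atoms around the reacting centre?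

B: O1-C5 runs from 1.21 Å through 1.32 Å at the top to 1.40 Å. At the outset Ir4-N6 is 2.14 Å, at the top 2.08 Å, at the finish 1.93 Å. At the top Ir4-N3 measures 2.06 Å; it is 2.09 Å at the outset and 2.03 Å at the finish.

A: Now the energies, please.

B: OrbMol v2 aims to copy ωB97M-V/def2-TZVPD; a small network trained at this level on like steps corrected the electronic energies. The electronic energies hold no zero-point energy, while a hydrogen moves in this step. Gas-phase electronic energy is meant, counted from the starting form. The path passes through a saddle point 21.5 kcal/mol above the start. The start is one located arrangement of the partners, in one conformer, which need not be the lowest. Counted from the start, the final form is 3.9 kcal/mol higher, and the final form faces a return barrier of 17.6 kcal/mol.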